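`C[C:3]1=[CH:2]CCC1=O.C[C:10](=[O:7])[O:4][OH:5]`

A methyl group and a ketone carbonyl carbon sit on C3, and a hydrogen and a ring methylene carbon sit on C2, in the reaction `C[C:3]1=[CH:2]CCC1=O.C[C:10](=[O:7])[O:4][OH:5]>>C[C@@:3]12C(=O)CC[C@@H:2]1[O:5]2.C[C:10]([OH:7])=[O:4]`. The step drawn here, read from left to right, is an epoxidation of an alkene by a peracid (the Prilezhaev reaction). The alkene `C[C:3]1=[CH:2]CCC1=O` is a ketone built on a five-membered ring, with one carbon-carbon double bond inside that ring. C3 and C2 are the two alkene carbons. The peracid `C[C:10](=[O:7])[O:4][OH:5]` is peracetic acid: C10 bears a methyl group, a double bond to O7 and a single bond to O4, and O4 is bonded to O5, which bears H5. The epoxide `C[C@:3]12[O:5][C@H:2]1CCC2=O` has the new bonds C3-O5 and C2-O5, and C3-C2 drops to a single bond. O5 passes from O4 to the alkene carbons: O5-O4 breaks. H5 passes from O5 to O7: O5-H5 breaks and H5-O7 forms. In the second product, acetic acid `C[C:10](=[O:4])[OH:7]`, O4-C10 rises to a double bond and C10-O7 drops to a single bond, and O7 carries the former H5. Only the level of the energy changes: the geometries are those of B3LYP-D3(BJ)/def2-SVP; each reaction energy is taken between the separate, relaxed molecules of the two sides; electronic energies in the gas phase are used throughout. This step's reaction energy reads -43.7 kcal/mol at B3LYP-D3(BJ)/def2-SVP and -40.7 kcal/mol at B3LYP-D3(BJ)/def2-TZVP, a shift of +3.0 kcal/mol. Among the 503 steps counted for this class, the shift has a median of +2.8 kcal/mol, eight of ten from +2.3 kcal/mol to +3.4 kcal/mol; this step is among those counted and lies inside that span. As to a further step of the class, the reaction energy at B3LYP-D3(BJ)/def2-TZVP is estimated as the one at B3LYP-D3(BJ)/def2-SVP plus 2.8 kcal/mol, give or take 0.6 kcal/mol, as far as that span reaches from the median; such a margin covers the move from one level to the other and says nothing of the error left at the second. Worked on this step, -43.7 kcal/mol plus 2.8 kcal/mol makes -40.9 kcal/mol, where B3LYP-D3(BJ)/def2-TZVP gives -40.7 kcal/mol, a gap of 0.2 kcal/mol, inside the margin.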